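Which bonds have to be made and broken in `C/C(OC(C)(C)C)=[C:1]1\[CH2:8][C:9](=O)[O:3]1>>CC(OC(C)(C)C)=[C:1]=[CH2:8].O=[C:9]=[O:3]`? C8-C9 breaks and O3-C1 breaks. No new bond joins two atoms that stood apart in the reactant. C8-C1 rises to a double bond, and C9-O3 rises to a double bond as well.

The step drawn here, read from left to right, is a loss of carbon dioxide from a 4-alkylidene beta-lactone to an allene.

Now let us read the reactant atom by atom, and you will see what each of those changes asks of it. What is the ring? It has four members: C1, C8, C9 and O3. Walk round it from C1 through C8, C9 and O3 and back to C1, and you have passed each bond we just named.

What sits on those four atoms? C8 is a methylene carbon with two hydrogens, bonded to C1 and C9. C9 is the carbonyl carbon of the lactone, and its carbonyl oxygen stands outside the ring. O3 is the ring oxygen, with single bonds to C9 and C1. C1 carries no hydrogen: it has its two ring bonds and a double bond out of the ring to one further carbon. That further carbon bears a methyl group and a tert-butoxy group, the latter attached through its oxygen. These two groups sit next to the reacting atoms, and none of their own bonds changes as drawn.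

What do you find on the right-hand side? Count the bonds atom by atom. C1 now stands at the centre of the allene, with one double bond to C8 and another to the carbon that bears the methyl and tert-butoxy groups. C8 keeps its two hydrogens and is the methylene end of the allene. C9 has left with O3 and the carbonyl oxygen, and that carbon now has a double bond to each of the two oxygens: this is the carbon dioxide.

So much for the two ends. Where along the path between them does the saddle point of this step stand, and where does that put it among the steps of its class?

A bond's progress is the share made of its change in Wiberg bond order from end to end of the path; the energies, electronic, in the gas phase, at B3LYP-D3(BJ)/def2-SVP, count from the minimum at the reactant end of the path. The barrier comes to 48.4 kcal/mol, the reaction energy to -4.0 kcal/mol. At the saddle point C8-C9 measures 1.77 Å (bond order 0.57) and O3-C1 measures 2.27 Å (bond order 0.15). 62%: so far, on the mean, the two breaking bonds have come at the saddle point; over 39 steps of the class, computed alike, the median is 61%, and the middle eight tenths run from 60% to 63%: this step lies at the upper edge of that span, within a point of its end. Halved at the median of their reaction energies, -3.5 kcal/mol, these steps show a median of 62% at the saddle points of the more downhill half and of 61% in the other half: within a point of each other: in this class the two halves do not part; this step is of the more downhill half. The 159 classes computed alike, cut in three by their median reaction energies: in the most downhill third (-108.0 kcal/mol to -34.6 kcal/mol) the classes' saddle points lie at a median of 26%, in the middle third at 39%, in the third at the uphill end (-9.5 kcal/mol to +38.3 kcal/mol) at 51%; this step's class, at -3.5 kcal/mol, is of the last third; for related steps textbooks know this direction, the more downhill the earlier the saddle point, as the Hammond postulate. Over the steps of this step's class the bond in C8-C9's place is the further along at the saddle point in 0 of every 100, the one in O3-C1's place in 97; in 3 the two are level or no call can be made; in this step O3-C1 is the further along. Within 2 points of the median of this step's class: there lie eight of ten or more of its steps, and so much a next step of the class has to allow for.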